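Here is the step: `Clc1ccc([C:9](COc2ccccc2-c2ccsc2)=[O:8])cn1.[FeH2:7]<-1<-2(<-[C-]#[O+])<-[NH:6](CC[P:4]2(C)C)CC[P:5]1(C)C>>[FeH+:7]<-1<-2(<-[NH:6](CC[P:4]1(C)C)CC[P:5]2(C)C)<-[C-]#[O+].Clc1ccc([C@H:9](COc2ccccc2-c2ccsc2)[O-:8])cn1`. Start at the thiophene ring, which is bonded to a benzene ring. An ether oxygen on that benzene ring leads through a methylene to C9, the ketone carbon, which carries O8 and a chloropyridine ring. At the start the two molecules form one complex. Now the metal: at the start Fe7 carries carbon monoxide and an amine pincer with two dimethylphosphino arms. Two hydrides, H7a and H7b, sit on Fe7, and N6 carries H6. In the drawing C9-H7b forms, and Fe7-H7b breaks. The drawing shows a hydride transfer from iron to a carbonyl carbon, which gives an ion pair. Those are the atoms to track. A neural network potential named OrbMol v2 yielded both geometries and energies. All three points were computed with paired spins, as a singlet.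

The forecaster had the drawing, the kind of step, the method and a note on the starting form, and no number. The forecaster read Fe7 as an electron-rich, low-spin iron centre, fed by two hydrides, two phosphine arms and the amine, with only one carbon monoxide to draw density away. H7b was taken as the more hydridic hydride, its bond to Fe7 already weak. The ketone seemed a good acceptor, with the electron-poor ring and the aryloxymethyl group pulling at C9, while H6 could polarise the carbonyl through a hydrogen bond to O8. Together these features pointed the forecaster to an outer-sphere transfer with a modest barrier. The forecaster judged charge separation in the gas phase costly and the open site on the cationic iron fragment only partly stabilised, though it reasoned that attraction between the ions in contact and the hydrogen bond paid some of that back. From that balance it expected a mildly uphill step and a somewhat late saddle point, with the moving hydrogen still nearer iron.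

OrbMol v2 aims to copy ωB97M-V/def2-TZVPD, and a small network trained at that level on like steps corrected the electronic energies. Electronic energies hold no zero-point energy, while a hydrogen moves in this step. Gas-phase electronic energy is meant, measured from the starting form. The calculation puts an activation barrier of 3.2 kcal/mol on this step. The barrier counts from a single arrangement and conformer of the partners, and a lower one may exist. The guess for the barrier, 9.0 kcal/mol, proved 5.8 kcal/mol too high. The step ends 3.1 kcal/mol below its start, which leaves 6.3 kcal/mol for the reverse step. For the end minus the start the forecast stood at 4.0 kcal/mol, 7.1 kcal/mol too high. The step ends at an ion pair, in which O8 is held by H6 on N6, and though it is not drawn, at the end H7b is still held by Fe7 as well.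

On to the geometry. Fe7-H7b stands at 1.64 Å at the transition state, and the guess of 1.67 Å for Fe7-H7b at the transition state proved 0.03 Å too long. C9-H7b is 1.67 Å in the transition state, and for C9-H7b at the transition state the forecast stood at 1.55 Å, 0.12 Å too short. At the saddle point O8···H6 measures 2.27 Å, and N6-H6 is 1.02 Å in the transition structure. At the saddle point O8-C9 comes to 1.24 Å. At the saddle point Fe7-N6 reads 2.07 Å, and at the transition state Fe7-P5 is 2.18 Å. Fe7-P4 is 2.19 Å in the transition state, and Fe7-H7a is 1.54 Å in the transition state. No bond lengths are given for the start and the end, as too few were checked.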